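Question: how high is the barrier for the cycloaddition of `CS[c:1]1[cH:2][cH:3][cH:6]o1` to `N#C/[CH:8]=[CH:4]/C#N`, and what do other levels of theory make of the same saddle point?

Read the drawn structures to begin with. C1 of the five-membered ring carries a methylthio group and is bonded to the ring oxygen, and C6 on the other side of that oxygen carries a hydrogen. C8 and C4 of the alkene each bear a cyano group, placed trans. The new bonds are C1-C8 and C6-C4. C2-C3 rises to a double bond, while C1-C2, C3-C6 and C8-C4 each drop to a single bond. The reacting atoms form a ring of six atoms at the transition state, and the ring oxygen ends as a bridge in `CS[C@]12C=C[C@H](O1)[C@@H](C#N)[C@@H]2C#N`.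

The forecaster reasoned that the sulfur lone pairs push electrons into the diene and that the two cyano groups pull on the alkene. It reasoned that this pairing should bring the barrier below that of an unsubstituted pair. For the reaction energy, the forecaster expected the gain from trading two pi bonds for two sigma bonds to be reduced by the loss of the ring's aromatic stabilisation and by the tension of the bridged product.

A convention comes before any energy: the level is ωB97M-V/def2-TZVP//B3LYP-D3(BJ)/def2-SVP in the gas phase and the energies are given in electronic energy, unless something else is named; a barrier is counted from the separated molecules. For the approach of the two molecules the calculation gives a barrier in electronic energy above the separated molecules at ωB97M-V/def2-TZVP//B3LYP-D3(BJ)/def2-SVP in the gas phase that comes to 14.8 kcal/mol. On the height of this climb, the blind forecast of 17.0 kcal/mol for the barrier in electronic energy above the separated molecules at ωB97M-V/def2-TZVP//B3LYP-D3(BJ)/def2-SVP in the gas phase was 2.2 kcal/mol too high. The product side is described by a reaction energy of -14.5 kcal/mol in electronic energy between the separate, relaxed molecules of the two sides at ωB97M-V/def2-TZVP//B3LYP-D3(BJ)/def2-SVP in the gas phase. The blind forecast of -14.0 kcal/mol for the reaction energy in electronic energy between the separate, relaxed molecules of the two sides at ωB97M-V/def2-TZVP//B3LYP-D3(BJ)/def2-SVP in the gas phase was 0.5 kcal/mol too high, which counts as a hit.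

Now the level is varied while the structures stay fixed: on the geometries optimised at B3LYP-D3(BJ)/def2-SVP, the saddle point's and those of the minima on both sides, the barrier in electronic energy above the separated molecules in the gas phase comes to 10.5 kcal/mol at B3LYP-D3(BJ)/def2-SVP, 12.4 kcal/mol at M06-2X/6-311+G(d,p), 9.6 kcal/mol at PBE0-D3(BJ)/def2-TZVP, 14.9 kcal/mol at ωB97X-D/6-311+G(d,p) and 14.8 kcal/mol at ωB97M-V/def2-TZVP. The shifts come next, one at a time. Set against B3LYP-D3(BJ)/def2-SVP, PBE0-D3(BJ)/def2-TZVP//B3LYP-D3(BJ)/def2-SVP moves the barrier, counted from the separated molecules, by 0.9 kcal/mol, which counts as about the same, both in electronic energy in the gas phase. Set against B3LYP-D3(BJ)/def2-SVP, M06-2X/6-311+G(d,p)//B3LYP-D3(BJ)/def2-SVP raises the barrier, counted from the separated molecules, by 1.8 kcal/mol, both in electronic energy in the gas phase. Finally, set against B3LYP-D3(BJ)/def2-SVP, ωB97X-D/6-311+G(d,p)//B3LYP-D3(BJ)/def2-SVP raises the barrier, counted from the separated molecules, by 4.4 kcal/mol, both in electronic energy in the gas phase.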